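I begin with what the forecaster could see. It saw the structures, the bonds that change, the level, the medium and the question. It saw no number from the calculation, neither an energy nor a distance. I read the step from the drawing alone. As drawn: `C[Si](C)(C)/[C:7]([CH:5]=[CH2:8])=[CH:3]/[CH3:6]>>C[Si](C)(C)/[C:7](=[CH:5]/[CH3:8])[CH:3]=[CH2:6]`. As drawn, from left to right, this step is a [1,5]-sigmatropic hydrogen shift. The molecules on the two sides of this step are the same, though atoms have changed places: the step is degenerate.

I go through the atoms. C7 carries the trimethylsilyl group and is bonded to C3 and C5. C3 is double-bonded to C7 and single-bonded to C6, the methyl carbon that holds H6. C5 is double-bonded to C8, the methylene end. H6 leaves C6 and ends on C8. So H6-C6 breaks and H6-C8 forms. C6-C3 rises to a double bond, and C7-C5 rises to a double bond. C3-C7 drops to a single bond, and C5-C8 drops to a single bond.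

What would the forecaster make of this? The forecaster reasoned that this shift would be slow. It expected H6 to have to bridge two carbons that lie apart, and it expected the diene to give up conjugation on the way. The forecaster reasoned that the trimethylsilyl group would slightly stabilise the delocalised transition state. It expected a limited effect because the group would stand remote from the bond that breaks. It guessed a barrier from those two thoughts. The forecaster argued that symmetry would make the two partial bonds identical at the transition state. It expected each to be stretched beyond a normal bond, and it guessed one length for both. The forecaster concluded that the transition state would be central.

Now the numbers, one at a time. I start with the breaking bond. The calculation has an H6-C6 distance of 1.10 Å at the reactant end of the path. Next comes an H6-C6 distance of 1.43 Å at the transition state. The forecast of 1.42 Å for H6-C6 came out 0.01 Å too short, which counts as a hit. I turn to the forming bond. The optimised structure has an H6-C8 distance of 1.43 Å. The forecast of 1.42 Å for H6-C8 came out 0.01 Å too short, which counts as a hit. The path closes with an H6-C8 distance of 1.10 Å at the product end of the path.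

I want a second measure of the same region. The charges are IAO charges and the bond orders are of Wiberg's kind, in the IAO basis, at B3LYP-D3(BJ)/def2-SVP. For the migrating hydrogen I take an H6-C6 bond order of 0.46 at the transition state and an H6-C8 bond order of 0.46. On one side of the carbon chain I note a C6-C3 bond order of 1.39 and a C3-C7 bond order of 1.43. On the other side I note a C7-C5 bond order of 1.43 and a C5-C8 bond order of 1.39.

Charges next, each atom in pairs. The hydrogen carries a charge of 0.14 e on H6 at the reactant end of the path and a charge of 0.14 e on H6 at the transition state. The carbon it leaves has a charge of -0.39 e on C6 at the reactant end of the path and a charge of -0.35 e on C6 at the transition state. The carbon it reaches has a charge of -0.29 e on C8 at the reactant end of the path and a charge of -0.35 e on C8 at the transition state.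

How far along is each bond? H6-C6 stands at 52% of its change in bond order, and H6-C8 stands at 48% of its change in bond order. On average the two forming and breaking bonds stand at 50% of their change in bond order. On the position of the transition state, the blind forecast that the transition state would be central holds: this is a central transition state. At the transition state, H6-C6 and H6-C8 are about equally far along. Along the path the bonds change in one stage.

One question remains: how high is the climb? Unless something else is named, an energy here is a free energy (harmonic, 1 atm) at ωB97M-V/def2-TZVP on geometries from B3LYP-D3(BJ)/def2-SVP in the gas phase and a barrier is counted from the minimum at the reactant end of the path. Between the two ends I get a 0.1 kcal/mol reaction energy between the minima at the two ends of the path, in free energy (harmonic, 1 atm) at ωB97M-V/def2-TZVP//B3LYP-D3(BJ)/def2-SVP in the gas phase. I check the surroundings once. At B3LYP-D3(BJ)/def2-SVP, in electronic energy, the SMD (solvation model based on density) continuum model of acetonitrile in place of the gas phase moves the barrier, counted from the reactant at its lowest located minimum, by 0.3 kcal/mol: the two values count as about the same. At B3LYP-D3(BJ)/def2-SVP, in electronic energy, the SMD (solvation model based on density) continuum model of toluene in place of the gas phase moves the barrier, counted from the reactant at its lowest located minimum, by 0.2 kcal/mol: the two values count as about the same. Now the climb itself, method by method. Keeping the structures of the saddle point and of the minima on both sides as B3LYP-D3(BJ)/def2-SVP gave them, the barrier in free energy (harmonic, 1 atm) above the minimum at the reactant end of the path in the gas phase is 32.0 kcal/mol at B3LYP-D3(BJ)/def2-SVP, 33.5 kcal/mol at B3LYP-D3(BJ)/6-31G(d), 33.5 kcal/mol at B3LYP-D3(BJ)/def2-TZVP, 35.6 kcal/mol at M06-2X/6-311+G(d,p) and 36.2 kcal/mol at ωB97M-V/def2-TZVP. The blind forecast of 34.0 kcal/mol for the barrier in free energy (harmonic, 1 atm) above the minimum at the reactant end of the path at ωB97M-V/def2-TZVP//B3LYP-D3(BJ)/def2-SVP in the gas phase came out 2.2 kcal/mol too low.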